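Bonds to sort out in `CC(=O)[C@@H]1C[N:8]([Si:4](C)(C)C)[C:9]1=[O:7]>>CC(=O)[C@@H]1C[N:8]=[C:9]1[O:7][Si:4](C)(C)C`: Si4-O7 has to be made and Si4-N8 has to be broken. The step drawn here, read from left to right, is a 1,3-shift of a silyl group from nitrogen to oxygen.

Reactant first, for my own reference. It is a four-membered lactam, and the ring atoms are N8, C9, a methylene carbon and a methine carbon. C9 is the ring carbonyl carbon: it has a double bond to O7 and single bonds to N8 and the methine carbon. N8 has three bonds, to C9, to the ring methylene carbon and to Si4. Si4 bears three methyl groups, which makes the group on nitrogen a trimethylsilyl group. The methine carbon lies between C9 and the methylene carbon, and it bears one hydrogen and an acetyl group. That acetyl group has a second carbon-oxygen double bond, outside the ring, and its atoms carry no labels. The methine carbon is a stereocentre, drawn with the same mark on both sides of the arrow.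

Now the changes. N8, C9 and O7 make a chain of three atoms, and Si4 starts on the N8 end of it. Si4-N8 breaks and Si4-O7 forms. N8-C9 rises to a double bond, and C9-O7 drops to a single bond.

What is new in the product: the four-membered ring now holds a carbon-nitrogen double bond, N8 bears no silicon, and C9 bears O7 as a silyl ether oxygen with the trimethylsilyl group on it.

On geometries from B3LYP-D3(BJ)/def2-SVP throughout: electronic energies in the gas phase, with barriers from the reactant at its lowest located minimum. -4.1 kcal/mol: by so much this step's barrier moves from B3LYP-D3(BJ)/def2-SVP, 41.1 kcal/mol, to ωB97M-V/def2-TZVP, 37.0 kcal/mol. In its class, 77 steps computed alike, the same change comes to -2.1 kcal/mol in the median and to between -3.8 kcal/mol and -1.5 kcal/mol in eight of ten: this step lies under the lower end of that span. For a next step of this class computed alike: add the class's median to the barrier at B3LYP-D3(BJ)/def2-SVP and allow for 1.7 kcal/mol: so near the sum came to the barrier at ωB97M-V/def2-TZVP in eight of ten or more of these steps. For this step the sum did not come within the allowance: 39.0 kcal/mol, 2.0 kcal/mol from its barrier at ωB97M-V/def2-TZVP.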